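A: `[Rh+2:5]<-1<-2<-3<-4(<-[n:3]5c(-c6cccc[cH:1]6)ccc(c5SCC(=O)Nc5cccc(c5)C)C#N)(<-[c]5([c]1([c]4(C)[c-]2(C)[c]53C)C)C)[O:6]C(C(C)(C)C)=[O:2]>>[Rh+2:5]<-1<-2<-3<-4<-5(<-[O:6]=C([OH:2])C(C)(C)C)(<-[c]6(C)[c]4([c]1([c]2(C)[c-]63C)C)C)[c:1]1ccccc1-c1ccc(c(SCC(Nc2cc(ccc2)C)=O)[n:3]15)C#N` Start at the far end, at a phenyl ring bearing a methyl group and bonded to an amide nitrogen. The amide carbonyl leads through a methylene group to sulfur, and sulfur sits on a pyridine ring that also carries a nitrile. On the other side of N3 the pyridine holds a second phenyl ring, where C1 bears H1. From N3 we reach Rh5.

B: The ligands of Rh5 at the start include pentamethylcyclopentadienyl and pivalate. Rh5-O6 ties that carboxylate to the metal, and O2 stands free as its carbonyl oxygen.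

A: Where do the numbers come from?

B: The energies and structures are those of OrbMol v2, a neural network potential.

A: And what happens at C1?

B: What happens here is a carbon-hydrogen cleavage at rhodium in which a bound carboxylate takes the hydrogen.

A: Which bonds are involved?

B: By the drawing, Rh5-C1 and H1-O2 form, and C1-H1 breaks.

A: The forecaster had the structures, the kind of step and a remark on the starting form, and no number. It pictured a crowded piano stool with O2 free as an internal base, and it took the step as concerted through a six-membered ring, with C1 moving toward the metal as H1 moved to O2. It judged the metal electrophilic and the carboxylate a good base, which pointed to a middling barrier. Two features raised that estimate: the thioether arm pressed on the ring methyl groups as the aryl group turned to close the five-membered metallacycle, and a possible hydrogen bond from the amide proton to O2 had to be given up. For the end it weighed a strong metal-aryl bond against trading a charged carboxylate for a weaker neutral acid donor, added strain, and expected the end to lie a little uphill. It placed the saddle point late in metal-carbon bonding, with H1 roughly midway between C1 and O2.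

B: Now the calculation. At the transition state Rh5-C1 reads 2.24 Å; it is 2.67 Å at the start and 2.03 Å at the end. The forecast of 2.21 Å for Rh5-C1 in the transition structure lay 0.03 Å too short.

A: And the moving hydrogen?

B: C1-H1 is 1.08 Å at the start and 1.31 Å at the saddle. H1-O2 is 1.35 Å at the transition state and 0.98 Å at the end. On C1-H1 at the saddle the forecaster offered 1.36 Å, which is 0.05 Å too long. The angle C1-H1-O2 measures 163° at the saddle point.

A: What about the other atoms on the metal?

B: Rh5-N3 measures 2.15 Å in the transition structure, against 2.19 Å at the start and 2.12 Å at the end. Rh5-O6 goes from 2.05 Å through 2.09 Å in the transition structure to 2.16 Å. The angle O6-Rh5-C1 is 101° at the saddle point. The angle N3-Rh5-C1 runs from 77° in the transition structure to 79° at the end.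

A: And the energies?

B: OrbMol v2 approximates ωB97M-V/def2-TZVPD, and a small network trained at that level on like steps corrected the electronic energies. The complex is a cation with one charge, taken without a counterion. Barriers start from the starting form, in gas-phase electronic energy. The step climbs a barrier of 11.4 kcal/mol. The barrier is that of one starting conformer. On the barrier the forecaster said 17.0 kcal/mol, which is 5.6 kcal/mol too high. Opening the carboxylate chelate comes before this step and is not in the barrier.

A: Where does the step finish?

B: Counted from the start, the final form is 7.8 kcal/mol lower, which leaves 19.2 kcal/mol for the reverse step. The guess for end minus start, 4.0 kcal/mol, was 11.8 kcal/mol too high. The electronic energies include no zero-point energy, and a hydrogen moves in this step. Just this one step of the cycle was computed.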